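The reacting atoms and the groups next to them can be read from the drawn reaction `FC(F)(F)[C:5]1=[C:7](c2ccco2)[C@H:3]2CC[C@@H:6]1[C:9]2=[O:2]>>[O+:2]#[C-:9].FC(F)(F)[C:5]1=[CH:6]CC[CH:3]=[C:7]1c1ccco1`. As drawn, from left to right, this step is a cheletropic loss of carbon monoxide from a cyclic ketone to a diene. On the left stands one molecule, the ketone `[O:2]=[C:9]1[C@H:6]2CC[C@@H:3]1[C:7](c1ccco1)=[C:5]2C(F)(F)F`, a bridged bicycle with seven ring carbons. The carbonyl carbon C9, double-bonded to O2, is a one-atom bridge between C3 and C6, two bridgehead carbons that each bear one hydrogen. One of the two-carbon bridges is a pair of methylene groups; the other is the double bond C7-C5. C5 carries the trifluoromethyl group and is attached to C6. C7 carries a furan ring, joined through the ring carbon next to the furan oxygen, and is attached to C3. On the right stand two molecules. One is carbon monoxide, `[C-:9]#[O+:2]`, drawn with a negative formal charge on C9 and a positive formal charge on O2. The other is the diene `FC(F)(F)[C:5]1=[CH:6]CC[CH:3]=[C:7]1c1ccco1`, which has a ring of six carbons. C3-C9 and C6-C9 break, and C9 departs with O2. Between atoms that are unbonded on the left, the drawing shows no new bond. C3-C7 rises to a double bond, C5-C6 rises to a double bond, and C7-C5 drops to a single bond. C9-O2 is drawn double on the left and triple on the right. The trifluoromethyl group and the furan ring stand on C5 and C7, the two inner carbons of the diene, and C3 and C6 are its two end carbons. Both reaction energies are taken between the separate, relaxed molecules of the two sides, the reactant side's energy being taken off the product side's; the level is B3LYP-D3(BJ)/def2-SVP in the gas phase, for geometries and harmonic frequencies too; the class is one in which one molecule becomes two; each species counts as an ideal gas at 1 atm, 298.15 K. This step's reaction energy: 13.6 kcal/mol in electronic energy, -0.1 kcal/mol in free energy; the correction is -13.7 kcal/mol. By itself the entropy term is -11.1 kcal/mol: each of the two products has translation and rotation of its own, where the one reactant had a single share; the rest of the correction, -2.6 kcal/mol, is zero-point energy and thermal enthalpy. Whatever the class, over 8,144 computed steps in which one molecule becomes two, the largest with 24 non-hydrogen atoms, the corrections centre on a median of -15.1 kcal/mol, with four in five between -17.1 kcal/mol and -13.3 kcal/mol; so a step of no known class is estimated by its electronic reaction energy less 15.1 kcal/mol, with 2.0 kcal/mol as the margin. That margin comes from the steps counted, most of which lose a small molecule, and does not hold for every class: many steps that split a molecule take off about 18 kcal/mol. Among 454 counted steps of this class the median correction is -14.8 kcal/mol; -15.3 kcal/mol to -14.1 kcal/mol holds four in five; this step lies over that range. The reaction energy in free energy of a further step of this class is estimated by its electronic reaction energy less 14.8 kcal/mol, the margin being 0.7 kcal/mol, as far as that range reaches from the median; it is the correction's spread that the margin measures: how accurate the reaction energy is at this level is another matter. On this step the coarser rule gives -1.5 kcal/mol against -0.1 kcal/mol computed: 1.4 kcal/mol apart, inside the coarser rule's margin of 2.0 kcal/mol. With the class's median instead, 13.6 kcal/mol less 14.8 kcal/mol makes -1.2 kcal/mol, 1.1 kcal/mol away from the computed -0.1 kcal/mol, outside the class's margin of 0.7 kcal/mol; the nearer estimate is the class's.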